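In `[O:4]=[C:3](c1ccc(Br)cc1)C(F)F` the carbonyl carbon C3 bears two groups besides O4: a phenyl ring that carries bromine in the para position, and a difluoromethyl group, whose carbon holds one hydrogen and two fluorine atoms. C3 and O4 hold no hydrogen as drawn. In `[BH3-:8][NH3+:9]` the boron atom B8 and the nitrogen atom N9 are joined by a single bond, and each of the two atoms holds three hydrogens: H8 is one of those on B8, H9 one of those on N9. B8 is drawn with a formal negative charge and N9 with a formal positive one. The reaction as drawn is `[BH3-:8][NH3+:9].FC(F)[C:3](c1ccc(Br)cc1)=[O:4]>>[BH2:8][NH2:9].FC(F)[C@@H:3](c1ccc(Br)cc1)[OH:4]`. As drawn, from left to right, this step is a transfer of two hydrogens from an amine borane to a carbonyl group. Read off the two sides, H8 passes from B8 to C3, and H9 passes from N9 to O4. Two bonds form, H8-C3 and H9-O4, and two break, B8-H8 and H9-N9. C3-O4 drops to a single bond, and in the drawn alcohol C3 holds four different groups. The formal charges on B8 and N9 are gone in `[BH2:8][NH2:9]`. The drawing leaves open where the transition state lies, how high it stands and how the four bond changes run against one another. Bond orders are Wiberg bond orders in the IAO basis. What follows is electronic energy at B3LYP-D3(BJ)/def2-SVP in the gas phase wherever nothing else is named, with each barrier counted from the complex of the two partners. Around H9 and H8, at 24% of the stretch of the path in which the bonds change the electronic energy at B3LYP-D3(BJ)/def2-SVP in the gas phase is 5.5 kcal/mol above the complex of the two partners, with H9-O4 at 1.62 Å (bond order 0.13), H8-C3 at 1.72 Å (0.17), H9-N9 at 1.05 Å (0.77), B8-H8 at 1.26 Å (0.76). Where does the transition state lie? The transition state lies at 41% of the stretch of the path in which the bonds change. How high is that saddle point? The calculation gives a barrier of 7.1 kcal/mol in electronic energy above the complex of the two partners at B3LYP-D3(BJ)/def2-SVP in the gas phase. Beside it stands a barrier of 9.6 kcal/mol in electronic energy above the complex of the two partners at ωB97M-V/def2-TZVP//B3LYP-D3(BJ)/def2-SVP in the gas phase. How far have the bonds changed at the transition state? The four forming and breaking bonds have made 35% of their change in bond order at the transition state, on average: by that measure (under 40% early, over 60% late) it is early; where it lies on the way, in per cent of the stretch, is another measure. How do the bonds to H8 stand against those to H9 there? At the transition state, H8-C3 is further along than H9-O4, and B8-H8 is further along than H9-N9 at the transition state. Do H9-O4 and H9-N9 change together or one after the other? Along the path H9-O4 and H9-N9 change together. At which point of the stretch is each bond half changed? H9-N9 is half changed at 50% of the stretch of the path in which the bonds change, and H9-O4 is half changed at 49% of that stretch. For the two bonds to H8, B8-H8 is half changed at 43% of that stretch, and H8-C3 is half changed at 44% of that stretch. The path has a single stage. With the eye on O4 and C3, at 96% of the stretch of the path in which the bonds change the electronic energy at B3LYP-D3(BJ)/def2-SVP in the gas phase is 12.6 kcal/mol below the complex of the two partners, with H9-O4 at 0.98 Å (bond order 0.79), H8-C3 at 1.11 Å (0.84), H9-N9 at 1.91 Å (0.08), B8-H8 at 1.83 Å (0.08). At 96% of that stretch the path is not yet at its end: the energy there lies 8.1 kcal/mol above the minimum at the product end of the path. The step has a -20.7 kcal/mol reaction energy in electronic energy between the minima at the two ends of the path at B3LYP-D3(BJ)/def2-SVP in the gas phase.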